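`COC(C[C:6](C)([CH3:4])[N+:7](=[O:9])[O-:2])OC`

What barrier does the step below have at each level of theory, and how far does each value lie from the value at the level of the geometry?

C6 is a fully substituted carbon: it carries the nitro nitrogen N7, two methyl groups and a methylene chain that ends in a carbon bearing two methoxy groups. One of those methyl carbons is C4, which holds H4. On the nitro group, N7 has a formal positive charge, O2 a formal negative charge, and O9 is doubly bonded to N7. The step as drawn is `COC(C[C:6](C)([CH3:4])[N+:7](=[O:9])[O-:2])OC>>COC(C[C:6](C)=[CH2:4])OC.[N:7](=[O:9])[OH:2]`.

Reading the two sides, H4-C4 breaks, C6-N7 breaks and H4-O2 forms. C4-C6 rises to a double bond. Two molecules leave the one reactant.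

The step drawn here, read from left to right, is a five-centre loss of nitrous acid from a nitroalkane.

The saddle point and the minima on both sides were optimised at B3LYP-D3(BJ)/def2-SVP in the gas phase, and every other level is a single point on those geometries. How high does the saddle point stand at each level, and what does the overall step cost?

Unless the sentence names something else, read every energy as electronic energy at B3LYP-D3(BJ)/def2-SVP in the gas phase and every barrier as measured from the reactant at its lowest located minimum.

The optimisation level itself yields a barrier of 44.1 kcal/mol in electronic energy above the reactant at its lowest located minimum at B3LYP-D3(BJ)/def2-SVP in the gas phase. For the overall step it yields a reaction energy of 30.0 kcal/mol in electronic energy between the separate, relaxed molecules of the two sides at B3LYP-D3(BJ)/def2-SVP in the gas phase.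

The first single point keeps the functional and changes the basis set. It yields a barrier of 40.3 kcal/mol in electronic energy above the reactant at its lowest located minimum at B3LYP-D3(BJ)/def2-TZVP//B3LYP-D3(BJ)/def2-SVP in the gas phase. The overall step comes to a reaction energy of 22.1 kcal/mol in electronic energy between the separate, relaxed molecules of the two sides at B3LYP-D3(BJ)/def2-TZVP//B3LYP-D3(BJ)/def2-SVP in the gas phase. From B3LYP-D3(BJ)/def2-SVP to B3LYP-D3(BJ)/def2-TZVP//B3LYP-D3(BJ)/def2-SVP the barrier, counted from the reactant at its lowest located minimum, falls by 3.8 kcal/mol; both barriers are in electronic energy in the gas phase.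

The next single point changes the basis set once more and leaves out the dispersion term. The saddle point now stands at a barrier of 43.6 kcal/mol in electronic energy above the reactant at its lowest located minimum at B3LYP/6-31G(d)//B3LYP-D3(BJ)/def2-SVP in the gas phase. The overall step comes to a reaction energy of 23.0 kcal/mol in electronic energy between the separate, relaxed molecules of the two sides at B3LYP/6-31G(d)//B3LYP-D3(BJ)/def2-SVP in the gas phase. From B3LYP-D3(BJ)/def2-SVP to B3LYP/6-31G(d)//B3LYP-D3(BJ)/def2-SVP the barrier, counted from the reactant at its lowest located minimum, moves by 0.5 kcal/mol: the two values count as about the same; both barriers are in electronic energy in the gas phase.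

Now the functional changes, first with the basis set of the geometry kept. This single point yields a barrier of 47.2 kcal/mol in electronic energy above the reactant at its lowest located minimum at PBE0-D3(BJ)/def2-SVP//B3LYP-D3(BJ)/def2-SVP in the gas phase. The overall step comes to a reaction energy of 34.9 kcal/mol in electronic energy between the separate, relaxed molecules of the two sides at PBE0-D3(BJ)/def2-SVP//B3LYP-D3(BJ)/def2-SVP in the gas phase. From B3LYP-D3(BJ)/def2-SVP to PBE0-D3(BJ)/def2-SVP//B3LYP-D3(BJ)/def2-SVP the barrier, counted from the reactant at its lowest located minimum, rises by 3.1 kcal/mol; both barriers are in electronic energy in the gas phase.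

Another functional arrives with another basis set. The saddle point stands at a barrier of 47.8 kcal/mol in electronic energy above the reactant at its lowest located minimum at M06-2X/6-311+G(d,p)//B3LYP-D3(BJ)/def2-SVP in the gas phase. The overall step comes to a reaction energy of 27.3 kcal/mol in electronic energy between the separate, relaxed molecules of the two sides at M06-2X/6-311+G(d,p)//B3LYP-D3(BJ)/def2-SVP in the gas phase. From B3LYP-D3(BJ)/def2-SVP to M06-2X/6-311+G(d,p)//B3LYP-D3(BJ)/def2-SVP the barrier, counted from the reactant at its lowest located minimum, rises by 3.7 kcal/mol; both barriers are in electronic energy in the gas phase.

One functional remains. Its single point yields a barrier of 45.8 kcal/mol in electronic energy above the reactant at its lowest located minimum at ωB97M-V/def2-TZVP//B3LYP-D3(BJ)/def2-SVP in the gas phase. The overall step comes to a reaction energy of 24.0 kcal/mol in electronic energy between the separate, relaxed molecules of the two sides at ωB97M-V/def2-TZVP//B3LYP-D3(BJ)/def2-SVP in the gas phase. From B3LYP-D3(BJ)/def2-SVP to ωB97M-V/def2-TZVP//B3LYP-D3(BJ)/def2-SVP the barrier, counted from the reactant at its lowest located minimum, rises by 1.7 kcal/mol; both barriers are in electronic energy in the gas phase.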